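The bonds to be made and broken are named by the atom labels of the reaction `C[OH:2].[H]/N=[CH:6]/[C:3](=C)N(C)C>>C=[CH:3]N(C)C.[H]/N=[CH:6]/[O:2]C`. What changes in this step is this: a carbon-hydrogen bond forms, a carbon-oxygen bond forms, a carbon-carbon bond breaks and a hydrogen-oxygen bond breaks; the class of this step holds steps that start from two molecules, taken from a public data set and computed anew, that share one pattern of such changes with it. For the class it counts which bonds change and which of them share an atom, nothing else in the molecules; no member has more than 10 non-hydrogen atoms. One reactant is methanol, in which O2 carries a methyl group and H2. The other reactant is an open chain: C6 carries one hydrogen, a single bond to C3 and a double bond to an imine nitrogen, and that nitrogen bears a hydrogen of its own. C3 carries a dimethylamino group, a double bond to a terminal methylene group and the single bond to C6, and it has no hydrogen. Between these two molecules, O2-H2 breaks and H2 is taken up at C3, where the new bond C3-H2 forms. C6-C3 breaks and C6-O2 forms at the imine carbon. At the saddle point, the reacting atoms C3, C6, O2 and H2 form a ring of four atoms. The new bonds divide the atoms between two products. One is an enamine, in which C3 bears the former H2 alongside the dimethylamino group and the methylene group. The other is a methyl imidate, in which C6 bears O2 with its methyl group in the position that C3 held. Both barriers are electronic energies in the gas phase, counted from the separated molecules, on geometries from B3LYP-D3(BJ)/def2-SVP. +7.6 kcal/mol: by so much this step's barrier moves from B3LYP-D3(BJ)/def2-SVP, 71.8 kcal/mol, to ωB97M-V/def2-TZVP, 79.4 kcal/mol. Among the 69 steps of its class computed alike the median move is +8.8 kcal/mol; between +6.8 kcal/mol and +10.3 kcal/mol lie eight of ten: this step lies inside that span. In eight of ten or more of these steps the class's median, added to the barrier at B3LYP-D3(BJ)/def2-SVP, gave the barrier at ωB97M-V/def2-TZVP to within 2.0 kcal/mol: on a next step of the class computed alike allow for that much. For this step the sum of 71.8 kcal/mol and the median is 80.6 kcal/mol; the barrier at ωB97M-V/def2-TZVP is 79.4 kcal/mol, 1.2 kcal/mol away, within the allowance; without the median the distance is 7.6 kcal/mol. The 69 steps counted include this step.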